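A: Begin with the ring of atoms in which the bonds change: six reacting atoms at the saddle point, in this reaction as drawn: `Clc1ccc([C@@H:4]([C:3]#[CH:1])[O:8][CH:5]=[CH2:6])cc1>>Clc1ccc([CH:4]=[C:3]=[CH:1][CH2:6][CH:5]=[O:8])cc1`.

B: Which six?

A: Walk along the reactant. C1 is the terminal alkyne carbon, C3 is the inner alkyne carbon, and C4 is the carbon that bears one hydrogen and the chlorophenyl group. O8 is the ether oxygen, C5 is the vinyl carbon on that oxygen, and C6 is the terminal methylene carbon.

B: So the reactant holds an open chain, C1, C3, C4, O8, C5, C6. What happens at its two ends?

A: They join: C6-C1 forms. O8-C4, the central bond of the chain, breaks.

B: That accounts for one bond made and one broken. What becomes of the other four bonds in the chain?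

A: Each changes its order by one. C5-O8 rises to a double bond and C6-C5 drops to a single bond, so the vinyl ether end becomes an aldehyde. C4-C3 rises to a double bond and C3-C1 drops to a double bond, so the alkyne end becomes an allene.

B: Does any hydrogen change its atom?

A: None does. C1 and C4 each keep their one hydrogen, C5 keeps its own, and C6 keeps its two. The chlorophenyl group stays on C4, which is now an end carbon of the allene.

B: And what links the two new functions in the product?

A: C6 does, as a methylene carbon between C1 of the allene and C5 of the aldehyde.

B: How high is the saddle point of this rearrangement?

A: Energies are electronic, at B3LYP-D3(BJ)/def2-SVP; the barrier is counted from the minimum at the reactant end of the path; each number in a solvent rests on single points at the gas-phase geometries and is set against the gas phase; 0.5 kcal/mol or less counts as about the same.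

B: The calculation finds for this rearrangement a barrier of 22.8 kcal/mol in the gas phase.

A: Acetonitrile lowers the barrier by 0.7 kcal/mol in the conductor-like model and lowers it by 0.9 kcal/mol in SMD.

B: Toluene lowers the barrier by 0.3 kcal/mol in the conductor-like model and lowers it by 0.9 kcal/mol in SMD: the first counts as about the same as in the gas phase.

A: Between the two solvents in the conductor-like model the barrier differs by 0.4 kcal/mol, which counts as about the same.

B: Charges are IAO charges.

A: The labelled atoms are the six of the chain as drawn, C1, C3, C4, O8, C5 and C6, and at them C6-C1 forms, O8-C4 breaks, C5-O8 rises to a double bond, C4-C3 rises to a double bond, C6-C5 drops to a single bond and C3-C1 drops to a double bond.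

B: Signs aside, the labelled atoms bear about as much charge at the transition state as at the reactant end of the path.

A: Of every 100 steps computed alike whose labelled atoms bear about as much charge, signs aside, at the transition state, acetonitrile in the conductor-like model lowers the barrier in 51, leaves it about the same in 33 and raises it in 16: this step is one of the 51 with the lower barrier; in SMD acetonitrile lowers this step's barrier.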